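I keep seeing several numbers for one saddle point: which of them is "the barrier" of this step?

Start with the structures, and read the step as drawn: `N#CC[N:5]=[N+:9]=[N-:7].C[C:1]#[C:3]C1OCCO1>>C[c:1]1[n:5](CC#N)[n:9][n:7][c:3]1C1OCCO1`. On the azide, N5 carries a methylene group that bears the cyano group, N9 is the central nitrogen and N7 is the free end. On the alkyne, C1 carries a methyl group, and C3 carries a five-membered ring with two oxygens in it. Two bonds form, N5-C1 and N7-C3. The product drawn has a new five-membered ring of three nitrogens and two carbons.

The step drawn here, read from left to right, is a 1,3-dipolar cycloaddition of an azide to an alkyne.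

So what is open? How high is the saddle point on the way to that ring? How far does the number move with the kind of energy, and how far with the level of theory?

We need a starting convention. Unless something else is named, barriers are counted from the complex of the two partners and given in electronic energy, in the gas phase, at ωB97M-V/def2-TZVP//B3LYP-D3(BJ)/def2-SVP. For this step the calculation finds a 24.6 kcal/mol barrier above the complex of the two partners, in electronic energy at ωB97M-V/def2-TZVP//B3LYP-D3(BJ)/def2-SVP in the gas phase.

Now walk through the kinds of energy, one at a time. Adding the vibrational zero-point term gives a 24.4 kcal/mol barrier above the complex of the two partners, in electronic energy with zero-point energy at ωB97M-V/def2-TZVP//B3LYP-D3(BJ)/def2-SVP in the gas phase. Next comes a 23.6 kcal/mol barrier above the complex of the two partners, in enthalpy at ωB97M-V/def2-TZVP//B3LYP-D3(BJ)/def2-SVP in the gas phase. The same saddle point then shows a 24.9 kcal/mol barrier above the complex of the two partners, in free energy (harmonic, 1 atm) at ωB97M-V/def2-TZVP//B3LYP-D3(BJ)/def2-SVP in the gas phase. Changing the standard state gives a 24.9 kcal/mol barrier above the complex of the two partners, in free energy (harmonic, 1 M) at ωB97M-V/def2-TZVP//B3LYP-D3(BJ)/def2-SVP in the gas phase.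

There is one more treatment to meet. The low-mode treatment after Grimme gives each vibration an entropy between that of a harmonic oscillator and that of a free rotor, closer to the rotor the softer the vibration, while zero-point energy and enthalpy stay harmonic. With it, the step shows a 25.0 kcal/mol barrier above the complex of the two partners, in free energy (low modes after Grimme, 1 atm) at ωB97M-V/def2-TZVP//B3LYP-D3(BJ)/def2-SVP in the gas phase. The other standard state then gives a 25.0 kcal/mol barrier above the complex of the two partners, in free energy (low modes after Grimme, 1 M) at ωB97M-V/def2-TZVP//B3LYP-D3(BJ)/def2-SVP in the gas phase.

Now keep the structures as they are and change only the method behind the energy. One set of structures, the saddle point and the minima on both sides as optimised at B3LYP-D3(BJ)/def2-SVP, gives a barrier in electronic energy above the complex of the two partners in the gas phase of 21.1 kcal/mol at B3LYP-D3(BJ)/def2-SVP, 26.9 kcal/mol at M06-2X/def2-TZVP, 21.3 kcal/mol at PBE0-D3(BJ)/def2-TZVP and 24.6 kcal/mol at ωB97M-V/def2-TZVP. Taking the methods one by one, with B3LYP-D3(BJ)/def2-SVP as the reference, M06-2X/def2-TZVP//B3LYP-D3(BJ)/def2-SVP gives a barrier, counted from the complex of the two partners, that is 5.8 kcal/mol higher, in electronic energy in the gas phase. Likewise, with B3LYP-D3(BJ)/def2-SVP as the reference, PBE0-D3(BJ)/def2-TZVP//B3LYP-D3(BJ)/def2-SVP moves the barrier, counted from the complex of the two partners, by no more than 0.2 kcal/mol, in electronic energy in the gas phase: the two values count as about the same.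

Last, where does the step lead? The path shows a reaction energy that comes to -69.0 kcal/mol between the minima at the two ends of the path, in electronic energy at B3LYP-D3(BJ)/def2-SVP in the gas phase. The step ends with a reaction energy that comes to -70.9 kcal/mol between the minima at the two ends of the path, in electronic energy at ωB97M-V/def2-TZVP//B3LYP-D3(BJ)/def2-SVP in the gas phase.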